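`C[C:4]1(C)[S:6][CH:8]=[CH:7][CH:9]=[C:5]1C(=O)C(F)(F)F`

The reactant is a six-membered ring of five carbons and one sulfur. S6 is bonded to C4 and C8. C4 is the saturated ring carbon and carries two methyl groups. Its other ring neighbour, C5, bears the trifluoroacetyl group. The step as drawn is `C[C:4]1(C)[S:6][CH:8]=[CH:7][CH:9]=[C:5]1C(=O)C(F)(F)F>>C[C:4](C)=[C:5](C(=O)C(F)(F)F)/[CH:9]=[CH:7]\[CH:8]=[S:6]`. One bond breaks, S6-C4. C4-C5, C9-C7 and S6-C8 each rise to a double bond, while C5-C9 and C7-C8 each drop to a single bond. The step drawn here, read from left to right, is a six-electron ring opening of a 2H-thiopyran, in which the bond from sulfur to the saturated ring carbon breaks, to an open-chain thiocarbonyl compound with a cis middle double bond.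

The forecaster reasoned that the weak carbon-sulfur double bond would be a poor trade for the single bond it replaces. It expected the bare exchange to cost energy. The forecaster reasoned that the gem-dimethyl carbon would benefit as a fully substituted alkene carbon. The new C4-C5 double bond should gain conjugation with the carbonyl and the diene. The open chain should lose some of the delocalization of the ring. On balance the opening was expected to cost energy. The forecaster reasoned that an orbital-allowed concerted path should keep the barrier below the strength of the single bond. It expected the polarizable sulfur to keep the transition state accessible. It expected the weak thiocarbonyl and the cost of the opening to push the barrier higher than in the oxygen analogue.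

Here the level is ωB97M-V/def2-TZVP//B3LYP-D3(BJ)/def2-SVP in the gas phase, energies are told in electronic energy and a barrier is measured from the reactant at its lowest located minimum, save where something else is named. The calculation places the saddle point at a barrier of 29.3 kcal/mol above the reactant at its lowest located minimum, in electronic energy at ωB97M-V/def2-TZVP//B3LYP-D3(BJ)/def2-SVP in the gas phase. On the height of this saddle point, the blind forecast of 29.0 kcal/mol for the barrier in electronic energy above the reactant at its lowest located minimum at ωB97M-V/def2-TZVP//B3LYP-D3(BJ)/def2-SVP in the gas phase came out 0.3 kcal/mol too low, which counts as a hit.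

Zero-point energy enters first and brings a barrier of 27.9 kcal/mol above the reactant at its lowest located minimum, in electronic energy with zero-point energy at ωB97M-V/def2-TZVP//B3LYP-D3(BJ)/def2-SVP in the gas phase. Enthalpy comes next, with a barrier of 28.0 kcal/mol above the reactant at its lowest located minimum, in enthalpy at ωB97M-V/def2-TZVP//B3LYP-D3(BJ)/def2-SVP in the gas phase. The free energy of activation is the difference in free energy between the saddle point and the reactant, at a given temperature and standard state. The harmonic treatment yields a barrier of 27.6 kcal/mol above the reactant at its lowest located minimum, in free energy (harmonic, 1 atm) at ωB97M-V/def2-TZVP//B3LYP-D3(BJ)/def2-SVP in the gas phase. Low modes treated after Grimme give a barrier of 27.6 kcal/mol above the reactant at its lowest located minimum, in free energy (low modes after Grimme, 1 atm) at ωB97M-V/def2-TZVP//B3LYP-D3(BJ)/def2-SVP in the gas phase. A change of standard state gives a barrier of 27.6 kcal/mol above the reactant at its lowest located minimum, in free energy (harmonic, 1 M) at ωB97M-V/def2-TZVP//B3LYP-D3(BJ)/def2-SVP in the gas phase. Both changes applied give a barrier of 27.6 kcal/mol above the reactant at its lowest located minimum, in free energy (low modes after Grimme, 1 M) at ωB97M-V/def2-TZVP//B3LYP-D3(BJ)/def2-SVP in the gas phase.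

A second starting point for the count yields a barrier of 29.3 kcal/mol above the minimum at the reactant end of the path, in electronic energy at ωB97M-V/def2-TZVP//B3LYP-D3(BJ)/def2-SVP in the gas phase.

The path ends with a 25.8 kcal/mol reaction energy between the minima at the two ends of the path, in electronic energy at ωB97M-V/def2-TZVP//B3LYP-D3(BJ)/def2-SVP in the gas phase. The same minima show a 22.0 kcal/mol reaction energy between the minima at the two ends of the path, in electronic energy at B3LYP-D3(BJ)/def2-SVP in the gas phase. The opening has a 22.3 kcal/mol reaction energy between the reactant and the product, each at its lowest located minimum, in electronic energy at ωB97M-V/def2-TZVP//B3LYP-D3(BJ)/def2-SVP in the gas phase. The blind forecast of 9.0 kcal/mol for the reaction energy in electronic energy between the reactant and the product, each at its lowest located minimum at ωB97M-V/def2-TZVP//B3LYP-D3(BJ)/def2-SVP in the gas phase came out 13.3 kcal/mol too low.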